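`CC(C)/[CH:9]=[S+:4]/[O-:1].CS/[CH:5]=[CH:8]/C`

The ring in which the bonds change has five atoms: C9, S4 and O1 of `CC(C)/[CH:9]=[S+:4]/[O-:1]`, and C5 and C8 of the alkene `CS/[CH:5]=[CH:8]/C`. The reaction as drawn is `CC(C)/[CH:9]=[S+:4]/[O-:1].CS/[CH:5]=[CH:8]/C>>CS[C@@H:5]1[C@H:9](C(C)C)[S:4][O:1][C@H:8]1C`. C9-C5 and O1-C8 form, and these two new bonds close the ring. In the same step C9-S4 and C5-C8 each drop to a single bond. Outside the ring, C9 bears an isopropyl group and C8 a methyl group. The methylthio group stands on C5, an atom that gains a bond. The other member of the pair carries a methoxy group on that same atom, in `CO/[CH:5]=[CH:8]/C`, and nothing else in the two reactions differs. The atom attached to C5 is thus sulfur in one member and oxygen in the other. Three questions are open. How high is the barrier with each group? What charge sits on each of the two alkene carbons at the transition state? How evenly do the two new bonds change?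

The level is ωB97M-V/def2-TZVP//B3LYP-D3(BJ)/def2-SVP in the gas phase, the energies are given in electronic energy and a barrier is counted from the separated molecules, unless something else is named. In the calculation, going from the methoxy member to the methylthio member lowers the barrier in electronic energy above the separated molecules at ωB97M-V/def2-TZVP//B3LYP-D3(BJ)/def2-SVP in the gas phase by 2.4 kcal/mol, from 22.7 kcal/mol to 20.3 kcal/mol.

Now the two transition states. Charges are IAO charges and bond orders are Wiberg bond orders in the IAO basis, at B3LYP-D3(BJ)/def2-SVP. For the pair, the transition state is early in both members, and the two members are about the same in the mean share of their change in bond order that the two forming bonds have made, the charge on C9 and the charge on O1, all at the transition state. The varied group sits on C5, and the bond to ask about next is C9-C5. What charge does C5 carry as this bond forms? The charge on C5 at the transition state of the methylthio member, -0.28 e, is more negative than that at the transition state of the methoxy member, 0.04 e. At the other end of the alkene stands C8, the carbon of the new bond O1-C8. What charge does this atom carry? The charge on C8 at the transition state of the methoxy member, -0.08 e, is more negative than that at the transition state of the methylthio member, -0.03 e. And how evenly do C9-C5 and O1-C8 change? The synchronicity at the transition state of the methoxy member, 0.86, is smaller than that at the transition state of the methylthio member, 0.93.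

Where does the step end? For the products `CS[C@H]1[C@H](C)OS[C@H]1C(C)C` and `CO[C@H]1[C@H](C)OS[C@H]1C(C)C`, the reaction energy in electronic energy between the separate, relaxed molecules of the two sides at ωB97M-V/def2-TZVP//B3LYP-D3(BJ)/def2-SVP in the gas phase for the methoxy member, -33.3 kcal/mol, and that for the methylthio member, -34.1 kcal/mol, are about the same. In the geometry calculation itself, the barrier in electronic energy above the separated molecules at B3LYP-D3(BJ)/def2-SVP in the gas phase for the methoxy member, 10.4 kcal/mol, is higher than that for the methylthio member, 8.1 kcal/mol.

Does the charge on C8 at the transition state go along with the barrier here?

In this pair the lower barrier in electronic energy above the separated molecules at ωB97M-V/def2-TZVP//B3LYP-D3(BJ)/def2-SVP in the gas phase goes with the less negative charge on C8 at the transition state.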